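`N[C:8]([C:9](O)=[O:2])=[C:6](O)O`

Four bonds to keep track of: C6-O2, C6-C8, C9-C8 and C9-O2, all in this reaction: `N[C:8]([C:9](O)=[O:2])=[C:6](O)O>>N[C:8]1=[C:9](O)[O:2][C:6]1(O)O`. A carbon-oxygen bond forms, a carbon-carbon single bond becomes a double bond, a carbon-carbon double bond becomes a single bond and a carbon-oxygen double bond becomes a single bond: this step and the other members of its class, steps that start from one molecule, taken from a public data set and computed anew, share this pattern of bonds. Of a structure only the changing bonds, and which of them have an atom in common, decide on membership; 9 non-hydrogen atoms is the largest member's size.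

The reactant is one open chain of three carbons. C8, the middle carbon, carries an amino group and is double-bonded to C6. C6 is one end of the chain and carries two hydroxyl groups. C9 is the other end, a carboxylic acid carbon with one hydroxyl group and a double bond to O2. O2 starts three bonds away from C6 along the chain, by way of C9 and C8. C6-O2 forms, joining the acid's carbonyl oxygen to the end of the chain that holds the two hydroxyl groups. C6-C8 drops to a single bond, C9-C8 rises to a double bond and C9-O2 drops to a single bond. The product `N[C:8]1=[C:9](O)[O:2][C:6]1(O)O` is a ring of four atoms, C6, C8, C9 and O2, in which O2 now bridges C6 and C9. C6 is now a carbon with four single bonds, two of them to its hydroxyl groups, and C9 carries two oxygens, O2 in the ring and its hydroxyl group.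

Counted from the minimum at the reactant end of the path: electronic energies, gas phase, geometries from B3LYP-D3(BJ)/def2-SVP throughout. This step's barrier reads 54.7 kcal/mol at B3LYP/def2-SVP and 55.2 kcal/mol at B3LYP-D3(BJ)/def2-SVP, a move by +0.5 kcal/mol. In its class, 123 steps computed alike, the same change comes to +0.3 kcal/mol in the median and to between -0.2 kcal/mol and +0.7 kcal/mol in eight of ten: this step lies inside that span. A small median move, +0.3 kcal/mol: the allowance is what to mind; for a next step of this class computed alike, add the class's median to its barrier at B3LYP/def2-SVP and allow 0.5 kcal/mol either way for the barrier at B3LYP-D3(BJ)/def2-SVP: in the class itself that held for eight of ten or more of the steps. Left as it stands, this step's 54.7 kcal/mol at B3LYP/def2-SVP lies 0.5 kcal/mol from its barrier at B3LYP-D3(BJ)/def2-SVP; once the median is added the distance is 0.2 kcal/mol (the sum: 55.0 kcal/mol): within the allowance. The 123 steps counted include this step.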